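Notes to self on the ring opening of `C[C@:5]1(c2ccccc2F)[CH2:1][C:9](=O)[O:7]1`. Start with what the drawing shows. The ring has four members: C5, C1, C9 and O7. C5 is the quaternary carbon; besides its two ring neighbours C1 and O7 it carries a methyl group and a phenyl ring with a fluorine in the ortho position. C1 is a methylene group sitting between C5 and C9. C9 is the carbonyl carbon of the lactone, joined to O7 inside the ring and to its own oxygen outside it.

The products are `C[C:5](=[O:7])c1ccccc1F` and `[CH2:1]=[C:9]=O`. To get there, C1-C5 breaks and O7-C9 breaks. C5-O7 rises to a double bond and ends up as the ketone carbonyl. C1-C9 rises to a double bond and ends up as the carbon-carbon end of the ketene. So the ring is cut across two opposite sides, and the two sides that stay each pick up a second bond.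

What would one say from the structures alone? The forecaster reasoned that stretching C1-C5 would put positive charge on C5, where the aryl group, the methyl group and a lone pair of O7 could support it. It reasoned that the other fragment, C1 with the C9 carbonyl, would take the negative charge like an enolate. Stretching O7-C9 as the opening move was thought to be the poorer choice, since the positive charge would land on an acyl carbon with no aryl help. The forecaster concluded that C1-C5 would change before O7-C9, and that the path would run in two stages through one transition state. It expected that transition state to be central. On the height, the forecaster argued that the supported charges should ease the climb, while the costly ketene and the two lost ring bonds should still keep it a demanding one.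

Now the calculation. Conventions, said once: barriers are counted from the minimum at the reactant end of the path; unless something else is named they are given in electronic energy, in the gas phase, at B3LYP-D3(BJ)/def2-SVP. Also, the bond orders are of Wiberg's kind, in the IAO basis and the charges are IAO charges.

I walk the path from the lactone end and keep an eye on the two ring bonds that have to go. A good place to stop is shortly below the top: 49% into the stretch of the path in which the bonds change, the electronic energy at B3LYP-D3(BJ)/def2-SVP in the gas phase stands at 47.7 kcal/mol above the minimum at the reactant end of the path; C1-C5 is 2.32 Å long (bond order 0.41), O7-C9 is 1.53 Å long (0.72).

Where is the top itself? The transition state comes at 58% of the stretch of the path in which the bonds change. Regarding its position, the blind forecast that the transition state would be central holds: judged by how far the bond changes have come, the transition state is central.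

At that top the climb comes out as a barrier in electronic energy above the minimum at the reactant end of the path at B3LYP-D3(BJ)/def2-SVP in the gas phase that comes to 48.7 kcal/mol. A single-point refinement on the same geometry yields a barrier in electronic energy above the minimum at the reactant end of the path at ωB97M-V/def2-TZVP//B3LYP-D3(BJ)/def2-SVP in the gas phase that comes to 55.5 kcal/mol. As for the height, the blind forecast of 42.0 kcal/mol for the barrier in electronic energy above the minimum at the reactant end of the path at B3LYP-D3(BJ)/def2-SVP in the gas phase came out 6.7 kcal/mol too low.

Next, how do the two breaking bonds compare at the saddle point? There, at the transition state, O7-C9 is less advanced than C1-C5. For the midpoints along the path, C1-C5 is half changed at 45% of the stretch of the path in which the bonds change, and O7-C9 is half changed at 63% of that stretch. Turning to the sequence: the blind forecast that C1-C5 would change before O7-C9 along the path has the numbers leaning in its favour: they put C1-C5 ahead, though not by enough on every measure for a firm call.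

The forecast that the path would run in two stages does not hold: the path runs in one stage.

Last stop is the product end of the stretch, where the thing to check is how far apart the ketone and the ketene fragments stand: 96% into the stretch of the path in which the bonds change, the electronic energy at B3LYP-D3(BJ)/def2-SVP in the gas phase stands at 35.4 kcal/mol above the minimum at the reactant end of the path; C1-C5 is 2.73 Å long (bond order 0.03), O7-C9 is 2.15 Å long (0.11).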